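`COC(=O)[N-:9][N+:5](C)=[CH2:8].COC[C:7]#[CH:4]>>COC[C:7]1=[CH:4][CH2:8][N:5](C)[N:9]1C(=O)OC`

`COC(=O)[N-:9][N+:5](C)=[CH2:8].Fc1ccc([C:7]#[CH:4])cc1>>COC(=O)[N:9]1[N:5](C)[CH2:8][CH:4]=[C:7]1c1ccc(F)cc1`

Each of the two reactions drawn here, read from left to right, is a 1,3-dipolar cycloaddition of an azomethine imine to an alkyne.

Same azomethine imine in both members: a methylene carbon, C8, double-bonded to N5, which carries a methyl group and the formal plus charge. N5 is bonded to N9, which carries the formal minus charge and a methoxycarbonyl group. Same reacting unit on the other partner too: a terminal triple bond, with C4 bearing its hydrogen and C7 bearing the substituent.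

Bond changes, the same for both members: C8-C4 forms and N9-C7 forms. C8-N5 drops to a single bond. C4-C7 is a triple bond in the alkyne and a double bond in the product. The drawing has no bond that breaks.

The one change is the group on C7. In the methoxymethyl member it is a methylene joined to C7 and carrying a methoxy group. In the 4-fluorophenyl member it is a benzene ring joined to C7 through one ring carbon, with fluorine on the ring carbon opposite. Either way the group sits directly on an atom that gains a bond: C7 is one end of N9-C7.

Each product is a neutral five-membered ring of two adjacent nitrogens and three carbons, with one ring double bond. Going round the ring: N9, N5, C8, C4, C7. N5 keeps its methyl group, N9 its methoxycarbonyl group, C4 its hydrogen, and C7 carries methoxymethyl or 4-fluorophenyl.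

A gap is called only where it is larger than 1.0 kcal/mol; the two barriers have the same kind of zero: the separated molecules; the numbers compared are electronic energies in the gas phase; no structure is optimised anew for either level: the geometries are those of B3LYP-D3(BJ)/def2-SVP.

For the methoxymethyl member the barrier at M06-2X/def2-TZVP is 6.0 kcal/mol, for the 4-fluorophenyl member it is 8.0 kcal/mol; between the two lies a gap of 2.0 kcal/mol, the methoxymethyl member being the lower.

At ωB97M-V/def2-TZVP, the methoxymethyl member has a barrier of 4.7 kcal/mol and the 4-fluorophenyl member one of 6.6 kcal/mol; the methoxymethyl member's is the lower by 1.9 kcal/mol.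

Set against M06-2X/def2-TZVP, ωB97M-V/def2-TZVP moves the methoxymethyl member's barrier by -1.3 kcal/mol and the 4-fluorophenyl member's by -1.4 kcal/mol; the 4-fluorophenyl member's barrier less the methoxymethyl member's makes a gap of +2.0 kcal/mol before the change and of +1.9 kcal/mol after, a move of 0.1 kcal/mol.

Among 158 counted pairs that 167 reactions of the class form, barriers move by 1.0 kcal/mol in the median, gaps by 0.2 kcal/mol, each taken without its sign; in eight of ten pairs the gap moves by 0.3 kcal/mol at most; counted over the 119 pairs whose gap is called at M06-2X/def2-TZVP: the same order at ωB97M-V/def2-TZVP in 119, the other order in none, too close to call in none; this pair is among those counted.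

Turning to a further pair of the class, the estimate of the gap at ωB97M-V/def2-TZVP is the gap at M06-2X/def2-TZVP, to within 0.3 kcal/mol in eight cases of ten; a single barrier is another matter: its median move, 1.0 kcal/mol, is at least twice the gap's, 0.2 kcal/mol; how true either level is lies outside these numbers.

This pair's own move of the gap, 0.1 kcal/mol, lies within the 0.3 kcal/mol that covers eight cases of ten; the order of the two holds, with the methoxymethyl member the lower at M06-2X/def2-TZVP as at ωB97M-V/def2-TZVP.

How often such an estimate holds was counted on some computed cases of the class; for further cases it may hold less often.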